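Only the structures, the bonds that change, the level of theory, the medium and the question were open to the forecaster, and no number of the calculation was. The reaction as drawn is `Fc1ccccc1/[CH:2]=[S+:5]/[O-:8].FC(F)(F)[C:1]#[CH:6]>>Fc1ccccc1[C@H:2]1[S:5][O:8][CH:6]=[C:1]1C(F)(F)F`. As drawn, from left to right, this step is a 1,3-dipolar cycloaddition of a sulfine (a thiocarbonyl oxide) to an alkyne. Partner A is `[O-:8]/[S+:5]=[CH:2]/c1ccccc1F`, which bears C2, S5 and O8, and partner B is `[CH:6]#[C:1]C(F)(F)F`, which bears C1 and C6.

The drawn structures fix the task. C2 carries the fluorinated aryl ring, C1 carries the trifluoromethyl group, and C6 carries a hydrogen. Two new bonds must form, C2-C1 and O8-C6, and a five-membered ring closes through C2, S5, O8, C6 and C1. C2-S5 drops to a single bond, and the triple bond C1-C6 becomes a double bond in the product.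

The forecaster reasoned that the trifluoromethyl group on C1 would drain electron density from the alkyne and that C6 would be the preferred site of attack for O8. The forecaster thought that negative character developing on C1 would be tolerated. The forecaster expected an unbalanced transition state, with a short O8-C6 distance and a longer C2-C1 distance. The forecaster judged that the transition state would sit at the centre of the path. The forecaster expected an entropic cost when the barrier is counted from the pre-complex, but mistakenly put it down to the loss of translational and rotational freedom on reaching the saddle point; most of that freedom is already lost when the complex forms. The forecaster judged the climb to be accessible but not trivial.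

Now the saddle point itself, which has a single imaginary frequency of 411i cm-1. The optimised structure places a C2-C1 distance of 2.34 Å at the transition state; the forecast of 2.35 Å for C2-C1 came out 0.01 Å too long, which counts as a hit. For the carbon-oxygen contact, the same structure has an O8-C6 distance of 2.03 Å; the forecast of 2.05 Å for O8-C6 came out 0.02 Å too long, which counts as a hit. The closed ring, by comparison, has a C2-C1 distance of 1.52 Å at the product end of the path and an O8-C6 distance of 1.34 Å.

How far have the bonds come at the saddle point? Bond orders are Wiberg bond orders in the IAO basis and charges are IAO charges, at B3LYP-D3(BJ)/def2-SVP. The two new contacts appear as C2-C1 with a bond order of 0.27 at the transition state and O8-C6 with a bond order of 0.35. The bonds inherited from the partners appear as C2-S5 with a bond order of 1.33, C1-C6 with a bond order of 2.47 and O8-S5 with a bond order of 1.14. Expressed as progress, C2-C1 has made 26% of its change in bond order, and O8-C6 has made 30% of its change in bond order. The two forming bonds have made 28% of their change in bond order on average; the blind forecast that the transition state would be central does not hold: this is an early transition state. Along the path the bonds change in one stage.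

The frontier orbitals of the two partners come next: the gap from the HOMO of partner A to the LUMO of partner B at B3LYP-D3(BJ)/def2-SVP, 6.0 eV, and the gap from the HOMO of partner B to the LUMO of partner A at B3LYP-D3(BJ)/def2-SVP, 6.1 eV, are about the same.

The energies remain. What follows is free energy (low modes after Grimme, 1 M) at ωB97M-V/def2-TZVP on geometries from B3LYP-D3(BJ)/def2-SVP in the gas phase wherever nothing else is named, with each barrier counted from the complex of the two partners. The step as a whole ends with a reaction energy in free energy (low modes after Grimme, 1 M) between the minima at the two ends of the path at ωB97M-V/def2-TZVP//B3LYP-D3(BJ)/def2-SVP in the gas phase that comes to -47.8 kcal/mol. Bending each partner into its shape at the saddle point has a price, and the electronic distortion energy of partner B at B3LYP-D3(BJ)/def2-SVP in the gas phase, 10.3 kcal/mol, is larger than that of partner A, 9.2 kcal/mol. Set against this price stands an electronic interaction energy of -14.6 kcal/mol between the two distorted partners at the transition state at B3LYP-D3(BJ)/def2-SVP in the gas phase. The 9.2 kcal/mol of electronic energy to distort partner A, the 10.3 kcal/mol of electronic energy to distort partner B and the electronic interaction energy of -14.6 kcal/mol between them add up to the barrier of 4.9 kcal/mol in electronic energy above the separated molecules at B3LYP-D3(BJ)/def2-SVP in the gas phase. On the free-energy scale, the calculation arrives at a 22.4 kcal/mol barrier in free energy (low modes after Grimme, 1 M) above the complex of the two partners at ωB97M-V/def2-TZVP//B3LYP-D3(BJ)/def2-SVP in the gas phase; the blind forecast of 24.0 kcal/mol for the barrier in free energy (low modes after Grimme, 1 M) above the complex of the two partners at ωB97M-V/def2-TZVP//B3LYP-D3(BJ)/def2-SVP in the gas phase came out 1.6 kcal/mol too high, which counts as a hit.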